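Which bonds change in the step `C=C/[CH:4]=[N+:3](/C)[O-:6].[CH2:8]=[O:2]>>C=C[C@H:4]1[N:3](C)[O:6][CH2:8][O:2]1`, and where does this step stand among the others of its class?

The step drawn here, read from left to right, is a 1,3-dipolar cycloaddition of a nitrone to a carbonyl group.

Two bonds have to be made, C4-O2 and O6-C8, and no bond is severed outright. C4-N3 drops to a single bond, and O2-C8 drops to a single bond. On the left stand two molecules. In the nitrone, C4 carries one hydrogen and a vinyl group, N3 carries a methyl group and a formal plus charge, and O6 is a terminal oxygen with a formal minus charge. Its partner is formaldehyde, with two hydrogens on C8 and O2 as the carbonyl oxygen. On the right stands one neutral molecule, a five-membered ring running C4, N3, O6, C8, O2. C8 now lies between the two oxygens O2 and O6. C4, bonded to N3 and O2, has become a stereocentre, drawn with one configuration.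

A reaction energy is the difference between the separate, relaxed molecules of the two sides; the energies are electronic, in the gas phase; the geometries come from B3LYP-D3(BJ)/def2-SVP and stay the same at both levels. The reaction energy of this step is -14.4 kcal/mol at B3LYP-D3(BJ)/def2-SVP, -21.4 kcal/mol at ωB97M-V/def2-TZVP: the reaction energy shifts by -7.0 kcal/mol. For this class (36 counted steps), shifts run from -6.9 kcal/mol to -3.0 kcal/mol in eight cases of ten, with a median of -4.2 kcal/mol; among those counted, this step lies under that span. As to a further step of the class, take 4.2 kcal/mol off its reaction energy at B3LYP-D3(BJ)/def2-SVP to estimate the one at ωB97M-V/def2-TZVP, with a margin of 2.7 kcal/mol (how far that span reaches from its median); the margin tells how well the one level can stand in for the other in this class, not how accurate either is. For this step the rule yields -14.4 kcal/mol less 4.2 kcal/mol, that is -18.6 kcal/mol; the calculation at ωB97M-V/def2-TZVP has -21.4 kcal/mol; the two values lie 2.8 kcal/mol apart, outside the margin.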